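`[NH:6]=[NH:7].C[C:5](c1c(F)c(F)c(F)c(F)c1F)=[O:3]`

Take the two molecules as drawn and look at what sits on the reacting atoms. C5 is the carbonyl carbon of a ketone: it bears a methyl group and a pentafluorophenyl ring, and it is double-bonded to O3. O3 carries nothing else. In the other molecule N6 and N7 are joined by a double bond, and each nitrogen holds one hydrogen, H6 on N6 and H7 on N7. Notice that you have two hydrogens on one side and two doubly bonded atoms, C5 and O3, on the other. Here is the reaction: `[NH:6]=[NH:7].C[C:5](c1c(F)c(F)c(F)c(F)c1F)=[O:3]>>C[C@@H:5](c1c(F)c(F)c(F)c(F)c1F)[OH:3].[N:6]#[N:7]`. The step drawn here, read from left to right, is a transfer of two hydrogens from cis-diimide to a carbonyl group.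

Now count what must change. H6 moves from N6 to C5, and H7 moves from N7 to O3. You can write that down as two bonds that form, H6-C5 and H7-O3, and two that break, H6-N6 and N7-H7. In the drawing, C5-O3 drops to a single bond and N6-N7 rises to a triple bond. C5 then holds four different groups: the methyl group, the ring, the former H6 and O3.

Three things stay open: how high the barrier is, where the transition state lies, and whether the bonds change together or one after the other. You will meet each of them as a question on the way. Two conventions come with the numbers. What follows is electronic energy at B3LYP-D3(BJ)/def2-SVP in the gas phase wherever nothing else is named, with each barrier counted from the complex of the two partners. By bond order is meant the Wiberg bond order in the IAO basis.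

How high is the barrier? The calculation gives a barrier in electronic energy above the complex of the two partners at B3LYP-D3(BJ)/def2-SVP in the gas phase that comes to 2.9 kcal/mol. Right beside it stands a barrier in electronic energy above the complex of the two partners at ωB97M-V/def2-TZVP//B3LYP-D3(BJ)/def2-SVP in the gas phase that comes to 8.5 kcal/mol.

Where on the way does the transition state lie? The transition state comes at 28% of the stretch of the path in which the bonds change. The four forming and breaking bonds have made 24% of their change in bond order at the transition state, on average: by that measure (under 40% early, over 60% late) it is early; where it lies on the way, in per cent of the stretch, is another measure.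

Now take each hydrogen in turn. How do the two bonds at H7 compare there? At the transition state, H7-O3 and N7-H7 are about equally far along. And the two bonds at H6? At the transition state, H6-N6 and H6-C5 are about equally far along.

Do the bonds change together or one after the other? Along the path H7-O3 and H6-C5 change together, and along the path N7-H7 and H6-C5 change together. The path runs in one stage.

Keep H6 and H7 in view, on C5 and O3 as well as on N6 and N7. At 51% of the stretch of the path in which the bonds change the electronic energy at B3LYP-D3(BJ)/def2-SVP in the gas phase is 25.5 kcal/mol below the complex of the two partners, with H6-C5 at 1.14 Å (bond order 0.75), H7-O3 at 0.98 Å (0.72), H6-N6 at 1.56 Å (0.15), N7-H7 at 1.54 Å (0.16). Stay with the same four bonds, H6-C5, H7-O3, H6-N6 and N7-H7. At 97% of that stretch the energy is -44.2 kcal/mol, with H6-C5 at 1.09 Å (bond order 0.86), H7-O3 at 0.97 Å (0.81), H6-N6 at 1.81 Å (0.06), N7-H7 at 1.92 Å (0.06). Mind you, the point at 97% of that stretch is not the path's end: its energy stands 14.6 kcal/mol above the minimum at the product end of the path. For the whole path you have a reaction energy of -58.8 kcal/mol in electronic energy between the minima at the two ends of the path at B3LYP-D3(BJ)/def2-SVP in the gas phase. B3LYP-D3(BJ)/def2-SVP puts this step's reaction energy too high: on the same geometries ωB97M-V/def2-TZVP gives -68.2 kcal/mol.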